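I start with the frontier orbitals of the two molecules in this drawing: `O=[C:9]=[C:3](Cl)Cl.CCC(=O)[C:7]#[C:2]CC>>CCC(=O)[C:7]1=[C:2](CC)[C:9](=O)[C:3]1(Cl)Cl`. Partner A is `O=[C:9]=[C:3](Cl)Cl`, which bears C3 and C9, and partner B is `CC[C:2]#[C:7]C(=O)CC`, which bears C2 and C7. Unless the sentence names something else, read every energy as electronic energy at M06-2X/def2-TZVP on geometries from B3LYP-D3(BJ)/def2-SVP in the gas phase and every barrier as measured from the complex of the two partners. Partner A comes with the HOMO of partner A at -6.5 eV at B3LYP-D3(BJ)/def2-SVP and the LUMO of partner A at -2.6 eV at B3LYP-D3(BJ)/def2-SVP. Partner B comes with the HOMO of partner B at -7.0 eV at B3LYP-D3(BJ)/def2-SVP and the LUMO of partner B at -1.4 eV at B3LYP-D3(BJ)/def2-SVP. Which orbital pair lies closer, and which molecule hands electrons to the other? The gap from the HOMO of partner B to the LUMO of partner A at B3LYP-D3(BJ)/def2-SVP, 4.4 eV, is smaller than the gap from the HOMO of partner A to the LUMO of partner B at B3LYP-D3(BJ)/def2-SVP, 5.1 eV. Bond orders are Wiberg bond orders in the IAO basis and charges are IAO charges, at B3LYP-D3(BJ)/def2-SVP. In the calculation, partner B has given up 0.31 e of charge at the transition state.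

Now the structures. As drawn, from left to right, this step is a [2+2] cycloaddition of a ketene with an alkyne to a cyclobutenone. C3 carries both chlorines and is double-bonded to C9, which carries the oxygen. C7 and C2 are joined by the triple bond; C7 bears a carbonyl group and C2 an ethyl group. C3-C7 and C9-C2 are the new bonds. C3-C9 drops to a single bond, and C2-C7 is a double bond in the product. The product holds a four-membered ring.

Do the two new bonds form at one pace, or does one run ahead? How far apart are the reacting atoms at the saddle point? The optimised structure has lengths of 2.80 Å for C3-C7 and 1.78 Å for C9-C2 at the transition state. At the transition state, C9-C2 is further along than C3-C7. In bond-order terms, C9-C2 stands at 50% of its change in bond order at the transition state, and C3-C7 stands at 10% of its change in bond order. Where between the two ends of the path does this point lie? The transition state is early.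

What does it cost to bend each partner into shape? The electronic distortion energy of partner B at B3LYP-D3(BJ)/def2-SVP in the gas phase, 7.4 kcal/mol, is smaller than that of partner A, 25.3 kcal/mol. How high is the climb from the complex? The calculation gives a barrier of 20.0 kcal/mol above the complex of the two partners, in electronic energy at M06-2X/def2-TZVP//B3LYP-D3(BJ)/def2-SVP in the gas phase. And where does the step end? The path ends with a reaction energy of -47.2 kcal/mol between the minima at the two ends of the path, in electronic energy at M06-2X/def2-TZVP//B3LYP-D3(BJ)/def2-SVP in the gas phase.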